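Which bonds have to be made and broken in `C/[CH:8]=[CH:2]/[CH:7]=[CH:5]\[C:1](c1cccnc1)=[C:4]=O>>C[C@@H:8]1[CH:2]=[CH:7][CH:5]=[C:1](c2cccnc2)[C:4]1=O`? From the drawing, C4-C8 is the new bond: it joins C4, the carbon that carries the oxygen, to C8, the carbon that carries the methyl group. C4-C1 drops to a single bond, C5-C7 drops to a single bond, and C2-C8 drops to a single bond. C1-C5 rises to a double bond, and C7-C2 rises to a double bond. No atom leaves the molecule.

The step drawn here, read from left to right, is a six-electron ring closure of a dienylketene to a cyclohexa-2,4-dienone.

The drawing says nothing about height. How high is the saddle point between these two structures? And once a number is attached to "the barrier", which kind of energy is it, and counted from which zero?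

Barriers are counted from the reactant at its lowest located minimum; unless something else is named they are given in electronic energy, in the gas phase, at ωB97M-V/def2-TZVP//B3LYP-D3(BJ)/def2-SVP. On that footing the calculation arrives at a barrier in electronic energy above the reactant at its lowest located minimum at ωB97M-V/def2-TZVP//B3LYP-D3(BJ)/def2-SVP in the gas phase that comes to 12.4 kcal/mol.

That figure is bare electronic energy. What happens once zero-point energy is counted? The saddle point then shows a barrier in electronic energy with zero-point energy above the reactant at its lowest located minimum at ωB97M-V/def2-TZVP//B3LYP-D3(BJ)/def2-SVP in the gas phase that comes to 12.2 kcal/mol. How far does that correction move the count? Going from electronic energy to electronic energy with zero-point energy at B3LYP-D3(BJ)/def2-SVP in the gas phase moves the barrier, counted from the reactant at its lowest located minimum, by 0.2 kcal/mol, which counts as about the same.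

Enthalpy is the next thing to check, and here the calculation has a barrier in enthalpy above the reactant at its lowest located minimum at ωB97M-V/def2-TZVP//B3LYP-D3(BJ)/def2-SVP in the gas phase that comes to 11.5 kcal/mol.

The harmonic treatment brings a barrier in free energy (harmonic, 1 atm) above the reactant at its lowest located minimum at ωB97M-V/def2-TZVP//B3LYP-D3(BJ)/def2-SVP in the gas phase that comes to 14.1 kcal/mol. Going from electronic energy to free energy (harmonic, 1 atm) at B3LYP-D3(BJ)/def2-SVP in the gas phase raises the barrier, counted from the reactant at its lowest located minimum, by 1.7 kcal/mol. What does the treatment of the low modes do? With it comes a barrier in free energy (low modes after Grimme, 1 atm) above the reactant at its lowest located minimum at ωB97M-V/def2-TZVP//B3LYP-D3(BJ)/def2-SVP in the gas phase that comes to 13.5 kcal/mol.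

One choice is still open. The standard state of a free energy names the reference pressure or concentration at which every species is counted, and for dissolved species that reference is a concentration. With a concentration as the reference, the harmonic treatment shows a barrier in free energy (harmonic, 1 M) above the reactant at its lowest located minimum at ωB97M-V/def2-TZVP//B3LYP-D3(BJ)/def2-SVP in the gas phase that comes to 14.1 kcal/mol. The low-mode treatment shows a barrier in free energy (low modes after Grimme, 1 M) above the reactant at its lowest located minimum at ωB97M-V/def2-TZVP//B3LYP-D3(BJ)/def2-SVP in the gas phase that comes to 13.5 kcal/mol.

What about the zero itself? Every count so far began at the reactant at its lowest located minimum. The minimum at the reactant end of the path is a starting point of its own. Counted from that point, the same saddle point carries a barrier in electronic energy above the minimum at the reactant end of the path at ωB97M-V/def2-TZVP//B3LYP-D3(BJ)/def2-SVP in the gas phase that comes to 9.2 kcal/mol.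

Where does the step lead?

The step has a -30.1 kcal/mol reaction energy in electronic energy between the minima at the two ends of the path at B3LYP-D3(BJ)/def2-SVP in the gas phase.

The step shows a -29.8 kcal/mol reaction energy in electronic energy between the minima at the two ends of the path at ωB97M-V/def2-TZVP//B3LYP-D3(BJ)/def2-SVP in the gas phase.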